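Let us start with the bonds to be made and broken, and for that you need the step as drawn: `CO[C:6](C)=[C:3]=O.CCC[CH:9]=[O:5]>>CCC[C@@H:9]1[C@:6](C)(OC)[C:3](=O)[O:5]1`. As drawn, from left to right, this step is a [2+2] cycloaddition of a ketene with a carbonyl compound to a beta-lactone. Which bonds are new on the product side? C6-C9 forms, joining the two molecules carbon to carbon, and C3-O5 forms, joining the ketene carbon C3 to the aldehyde oxygen. And what is gone? C6-C3 drops to a single bond, and C9-O5 drops to a single bond. What are you looking at on the left? One molecule is a ketene: C3 is its central carbon, double-bonded to C6 and to an oxygen of its own, and C6 carries a methyl group and a methoxy group. The other molecule is butanal, where C9 is the aldehyde carbon, bearing O5, one hydrogen and a propyl chain. Now the right side. The product is a single molecule with a four-membered ring of one oxygen and three carbons. C3 is the carbonyl carbon of its ester group, with O5 as the ring oxygen. You will also see that C6 and C9, neighbours in the ring, are both drawn as stereocentres, each with its configuration specified. Both levels are run on one set of geometries, from B3LYP-D3(BJ)/def2-SVP; the energies are electronic, in the gas phase; by reaction energy is meant the difference between the separate, relaxed molecules of the two sides. At B3LYP-D3(BJ)/def2-SVP this step's reaction energy is -42.7 kcal/mol; at B3LYP-D3(BJ)/def2-TZVP it is -36.0 kcal/mol; the shift is +6.7 kcal/mol. Among the 383 steps counted for this class, the same change of level shifts the reaction energy by +6.3 kcal/mol in the median, by +5.4 kcal/mol to +7.4 kcal/mol in eight of ten; this step, one of those counted, lies inside that span. Given a further step of the class, its reaction energy at B3LYP-D3(BJ)/def2-SVP plus 6.3 kcal/mol stands for the one at B3LYP-D3(BJ)/def2-TZVP, usually to within 1.1 kcal/mol (how far that span reaches from its median); what the margin covers is the shift's spread among the counted steps, not the error of either level. Worked on this step, -42.7 kcal/mol plus 6.3 kcal/mol makes -36.4 kcal/mol, against -36.0 kcal/mol at B3LYP-D3(BJ)/def2-TZVP, a gap of 0.4 kcal/mol, inside the margin.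

How often such an estimate holds was counted on some computed cases of the class; for further cases it may hold less often.

B3LYP-D3(BJ)/def2-TZVP puts this step's reaction energy too high: on the same geometries ωB97M-V/def2-TZVP gives -44.0 kcal/mol.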